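I look at the drawing: `C[Si](C)(C)Oc1cccc[n:9]1.[CH2:1]1[O:3][O:5]1>>C[Si](C)(C)Oc1cccc[n+:9]1[O-:3].[CH2:1]=[O:5]`.

The forecaster pictured the lone pair of N9 attacking O3 along the axis of the O3-O5 bond. The forecaster thought of this as a backside displacement. It reasoned that the siloxy group next to N9 would push electron density into the ring. That push, it thought, should make N9 a better nucleophile and should bring the barrier down against a bare pyridine, but the premise is probably mistaken, since the inductive pull of an oxygen in that position usually makes the nitrogen a poorer nucleophile. The same group was thought to stand in the way of the approach to the lone pair. Some of the supposed gain would be lost there. The forecaster judged the parent dioxirane to be an aggressive oxidant. Its two hydrogens on carbon should keep the barrier low as well. The forecaster reasoned that electrons passing from a good donor to the peroxide would release much energy. The saddle point should then come early. The nitrogen-oxygen distance should still exceed a finished bond at that point. The oxygen-oxygen bond should have stretched only in part from its ring value. The forecaster concluded with a figure for the barrier, a figure for each of N9-O3 and O3-O5, and an early transition state.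

Now I go through the step atom by atom. As drawn, from left to right, this step is an oxidation of a pyridine at nitrogen to its N-oxide by a dioxirane. Partner A is `C[Si](C)(C)Oc1cccc[n:9]1`, which bears N9, and partner B is `[CH2:1]1[O:3][O:5]1`, which bears C1, O3 and O5. Partner B is a three-membered ring. In the drawing, O3 leaves that ring for N9. N9-O3 forms. O3-O5 breaks. O3-C1 breaks. O5-C1 rises to a double bond.

Does the path stop anywhere on the way? The path runs in one stage. Its saddle point carries a single imaginary frequency of 329i cm-1.

I measure the ring next. At the reactant end, partner B has an O3-O5 distance of 1.50 Å at the reactant end of the path and an O3-C1 distance of 1.38 Å. I move to the saddle point and take the new bond. It spans an N9-O3 distance of 1.85 Å at the transition state. The forecast of 2.02 Å for N9-O3 is 0.17 Å longer than the calculated value. For comparison, the finished bond has an N9-O3 distance of 1.29 Å at the product end of the path.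

Now the ring bond that breaks. The saddle point has an O3-O5 distance of 1.89 Å at the transition state. The forecast of 1.85 Å for O3-O5 is 0.04 Å shorter than the calculated value and counts as a hit. The third bond has an O3-C1 distance of 1.43 Å.

I want a measure of progress next. By bond order is meant the Wiberg bond order in the IAO basis, by charge the IAO charge, at B3LYP-D3(BJ)/def2-SVP. The saddle point has an N9-O3 bond order of 0.45 at the transition state and an O3-O5 bond order of 0.49. I turn those into progress, one bond at a time. N9-O3 has covered 38% of the way to its product bond order. For the ring bond, O3-O5 has covered 50% of the way to its product bond order. For the third bond, O3-C1 has covered 9% of the way to its product bond order. I take the three as one figure. On average the three forming and breaking bonds stand at 32% of their change in bond order.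

That brings me to the look of the saddle point. The blind forecast that the transition state would be early holds: this is an early transition state. On the sequence of the two bonds that leave O3, along the path O3-O5 changes before O3-C1.

Which pair of frontier orbitals stands closer in energy? The gap from the HOMO of partner B to the LUMO of partner A at B3LYP-D3(BJ)/def2-SVP, 6.9 eV, is larger than the gap from the HOMO of partner A to the LUMO of partner B at B3LYP-D3(BJ)/def2-SVP, 5.7 eV.

Now I commit to energies. The level is ωB97M-V/def2-TZVP//B3LYP-D3(BJ)/def2-SVP in the gas phase, the energies are given in electronic energy and a barrier is counted from the separated molecules, unless something else is named. The step as a whole comes with a -25.2 kcal/mol reaction energy at ωB97M-V/def2-TZVP//B3LYP-D3(BJ)/def2-SVP in the gas phase, in electronic energy, between the separate, relaxed molecules of the two sides.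

I split the saddle point into two distorted partners and the interaction between them. The 6.4 kcal/mol of electronic energy to distort partner A, the 26.2 kcal/mol of electronic energy to distort partner B and the electronic interaction energy of -27.4 kcal/mol between them add up to the barrier of 5.2 kcal/mol in electronic energy above the separated molecules at B3LYP-D3(BJ)/def2-SVP in the gas phase.

One question remains: how high is the barrier across the methods, on the same geometries? With the saddle point and the minima on both sides kept as optimised at B3LYP-D3(BJ)/def2-SVP, the barrier in electronic energy above the separated molecules in the gas phase comes to 5.2 kcal/mol at B3LYP-D3(BJ)/def2-SVP, 19.5 kcal/mol at M06-2X/6-311+G(d,p), 9.6 kcal/mol at PBE0-D3(BJ)/def2-SVP, 13.6 kcal/mol at PBE0-D3(BJ)/def2-TZVP and 19.6 kcal/mol at ωB97M-V/def2-TZVP. The blind forecast of 11.0 kcal/mol for the barrier in electronic energy above the separated molecules at ωB97M-V/def2-TZVP//B3LYP-D3(BJ)/def2-SVP in the gas phase lies 8.6 kcal/mol under the calculated value.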